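`c1cc([C:10]([CH:3]=[C:8]=[O:7])=[O:5])ccn1.C[C:1]#[CH:4]>>C[c:1]1[c:8](=[O:7])[cH:3][c:10](-c2ccncc2)[o:5][cH:4]1`

`COC(OC)[C:10](=[O:5])[CH:3]=[C:8]=[O:7].C[C:1]#[CH:4]>>COC(OC)[c:10]1[o:5][cH:4][c:1](C)[c:8](=[O:7])[cH:3]1`

The pair shown is made of two reactions of a single class: from left to right as drawn, a [4+2] cycloaddition of an alpha-oxoketene with an alkyne to a 4H-pyran-4-one each time.

One group separates the two reactions, and it stands on C10: the 4-pyridyl member has a pyridine ring there, joined through the ring carbon opposite the nitrogen, and the dimethoxymethyl member has a carbon bearing two methoxy groups and a hydrogen. The left-hand side of each reaction holds two molecules, the alpha-oxoketene and propyne. In the alpha-oxoketene, C10 is a ketone carbon, double-bonded to O5 and single-bonded to C3, and C3, C8 and O7 make up the ketene unit. In propyne, C1 and C4 are the two carbons of the triple bond. The right-hand side holds one molecule with a six-membered ring. Its ring atoms, in turn, are O5, C4, C1, C8, C3 and C10. Two bonds form, O5-C4 and C8-C1, and no link between two atoms is lost. O5-C10 drops to a single bond, C3-C8 drops to a single bond, C4-C1 goes from triple to double, and C10-C3 rises to a double bond. The changed group therefore sits on an atom whose bonds change, on both sides. On the right, C10 is a ring atom between O5 and C3.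

The structures of reactants and products were optimised once, in the gas phase, and both media use them; for both members the reaction energy is taken between the separate, relaxed molecules of the two sides, right-hand side less left-hand side; lower means further towards the negative; at 1.0 kcal/mol or less apart, two reaction energies are too close to call; neither the kind of energy nor the level changes: each number is an electronic reaction energy at B3LYP-D3(BJ)/def2-SVP.

The 4-pyridyl member's reaction energy in the gas phase amounts to -63.1 kcal/mol, the dimethoxymethyl member's to -59.9 kcal/mol: the 4-pyridyl member is lower in reaction energy by 3.2 kcal/mol.

For the reaction energy in a conductor-like polarizable continuum model of toluene the calculation returns -62.4 kcal/mol for the 4-pyridyl member and -59.5 kcal/mol for the dimethoxymethyl member: the 4-pyridyl member is lower in reaction energy by 2.9 kcal/mol.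

On paper, the dimethoxymethyl member's reaction forwards and the 4-pyridyl member's backwards add up to an exchange, whose energy is the dimethoxymethyl member's reaction energy less the 4-pyridyl member's.

The shifts from the gas phase to the conductor-like model of toluene are +0.7 kcal/mol (the 4-pyridyl member) and +0.4 kcal/mol (the dimethoxymethyl member); that takes the difference from +3.2 kcal/mol to +2.9 kcal/mol: a change of 0.3 kcal/mol.

In this class, where 333 pairs of 229 reactions are counted, by size, reaction energies shift by 0.6 kcal/mol in the median and differences change by 0.2 kcal/mol; eight in ten differences change by no more than 0.5 kcal/mol; 217 pairs can be ranked in the gas phase, and in the conductor-like model of toluene the ranking is unchanged in 207, reversed in none and lost, as too close, in 10; that count includes this pair.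

For one more pair from the class, no correction is applied: the difference in the gas phase is taken over in the conductor-like model of toluene, and eight times out of ten that misses by 0.5 kcal/mol or less; in 207 of the 217 ranked pairs the lower member stays the same; the 0.2 kcal/mol of a difference compares with 0.6 kcal/mol for a reaction energy on its own: at least double; the 0.5 kcal/mol reflects how the differences scatter, not how accurate the continuum model is.

This pair: a change of 0.3 kcal/mol in the difference, within the 0.5 kcal/mol that covers eight pairs in ten; in the gas phase as in the conductor-like model of toluene, the lower reaction energy belongs to the 4-pyridyl member.

How often such an estimate holds was counted on some computed cases of the class; for further cases it may hold less often.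

B3LYP-D3(BJ)/def2-SVP puts the gas-phase reaction energies too low: on the same geometries ωB97M-V/def2-TZVP gives -56.1 kcal/mol for the 4-pyridyl member and -55.3 kcal/mol for the dimethoxymethyl member. By those values the two reaction energies are too close to rank. In toluene, by the same solvent shifts as above, they become -55.4 kcal/mol for the 4-pyridyl member and -54.9 kcal/mol for the dimethoxymethyl member, so there the two reaction energies are too close to rank.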